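`CC[C:4]#[N+:3][N-:5]C.CCC[C:9]#[N:1]>>CCC[c:9]1[n:5](C)[n:3][c:4](CC)[n:1]1` and `CC[C:4]#[N+:3][N-:5]C.c1coc([C:9]#[N:1])n1>>CC[c:4]1[n:3][n:5](C)[c:9](-c2ncco2)[n:1]1`.

One class holds both reactions shown: taken from left to right as drawn, either one is a 1,3-dipolar cycloaddition of a nitrile imine to a cyano group.

Both reactions have the same nitrile imine on the left-hand side: the chain C4, N3, N5, with an ethyl group on C4, a methyl group on N5, a triple bond between C4 and N3, a formal positive charge on N3 and a formal negative charge on N5. Beside it stands a nitrile, whose cyano group has a triple bond between C9 and N1. The right-hand side of each reaction is a single molecule, a five-membered ring of C9, N5, N3, C4 and N1 that carries no formal charge. Two bonds stand there that the left-hand side lacks: C4-N1 and N5-C9, each a new bond between the two molecules of the left-hand side. The two triple bonds are gone: C4-N3 and N1-C9 are drawn as bonds of the ring. The one group changed is the group on C9: a propyl group in the propyl member, and in the oxazol-2-yl member an oxazol-2-yl group, a five-membered ring bound through the carbon atom between its oxygen and its nitrogen. On the left-hand side this group sits on the cyano carbon C9, and on the right-hand side on the ring atom C9, between N5 and N1: on each side directly on an atom whose bonds change.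

The reaction energies compared are electronic ones, for the gas phase; one definition serves both members: right-hand side less left-hand side, taken between the separate, relaxed molecules of the two sides; reactants and products keep the structures optimised at B3LYP-D3(BJ)/def2-SVP, at whichever level their energy is computed; lower means further towards the negative; at 1.0 kcal/mol or less apart, two reaction energies are too close to call.

At B3LYP-D3(BJ)/def2-SVP the propyl member shows a reaction energy of -83.6 kcal/mol, the oxazol-2-yl member one of -92.5 kcal/mol, so that the oxazol-2-yl member lies 8.9 kcal/mol lower.

Taken at ωB97M-V/def2-TZVP, the reaction energy is -86.1 kcal/mol in the propyl member's case and -94.6 kcal/mol in the oxazol-2-yl member's; the difference comes to 8.5 kcal/mol, and the lower value belongs to the oxazol-2-yl member.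

Run the oxazol-2-yl member's reaction forwards and the propyl member's backwards, on paper: the energy of that exchange is the oxazol-2-yl member's reaction energy less the propyl member's.

From B3LYP-D3(BJ)/def2-SVP to ωB97M-V/def2-TZVP, -2.5 kcal/mol is the shift of the propyl member's reaction energy and -2.1 kcal/mol that of the oxazol-2-yl member's; with its sign, the difference is -8.9 kcal/mol before and -8.5 kcal/mol after the change, 0.4 kcal/mol apart.

For this class the count runs over 30 pairs, which draw on 34 reactions: one reaction energy shifts by 2.0 kcal/mol and a pair's difference by 0.6 kcal/mol (median sizes); in eight pairs out of ten the difference changes by 1.1 kcal/mol at most; for the 20 pairs that can be ranked at B3LYP-D3(BJ)/def2-SVP, the ranking at ωB97M-V/def2-TZVP is the same in 20, reversed in none and too close to call in none; this pair was itself counted for the class.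

Looking ahead to the next pair of this class, the difference at B3LYP-D3(BJ)/def2-SVP serves as the estimate at ωB97M-V/def2-TZVP, to within 1.1 kcal/mol eight times out of ten; the lower member stays the lower in 20 of 20 pairs that can be ranked; a difference changes by 0.6 kcal/mol in the median, a reaction energy on its own shifts by 2.0 kcal/mol: at least twice as much; the accuracy of either level is not what these counts test.

The rule, applied to this pair, misses by 0.4 kcal/mol, within the 1.1 kcal/mol allowed; the oxazol-2-yl member stays the lower member, at B3LYP-D3(BJ)/def2-SVP and at ωB97M-V/def2-TZVP.

How often such an estimate holds was counted on some computed cases of the class; for further cases it may hold less often.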